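Look at the two molecules as drawn before anything else. The first, `Br[C:4](=[CH2:5])[CH:1]=[O:3]`, has a bromine on C4; C4 carries a terminal methylene, C5, on one side and the aldehyde carbon C1 with its oxygen O3 on the other. The second, `C1C[CH:7]=[CH:6]O1`, is a ring of five atoms with one oxygen, and that ring oxygen sits directly on C6, while C7 is joined to a ring methylene. What has to happen to reach `Br[C:4]1=[CH:1][O:3][C@H:7]2CCO[C@H:6]2[CH2:5]1`? C5-C6 forms and O3-C7 forms. Inside the first molecule C5-C4 drops to a single bond, C4-C1 rises to a double bond, and C1-O3 drops to a single bond. In the second molecule C6-C7 drops to a single bond. The reacting atoms form a ring of six at the transition state, and the arrangement treated is the exo one.

What would you say with the structures alone in front of you? The forecaster mistakenly reasoned that the ring oxygen makes C6 the nucleophilic end of the double bond (in this enol ether that end is C7), so that C6 should attack the methylene carbon C5 first. It thought that the oxygen O3 would be a poor partner, so that O3-C7 should close later. With that supposed polarisation the forecaster expected a path in two stages, with the carbon-carbon bond made quickly and the closure at oxygen expected after the barrier. The forecaster thought such cycloadditions facile and guessed the barrier accordingly. It judged that the product should be much more stable and that the oxygen bond would scarcely have started at the top, so it expected an early transition state.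

Now walk the path from the reactant end. Two conventions come first: what follows is electronic energy at B3LYP-D3(BJ)/def2-SVP in the gas phase wherever nothing else is named, with each barrier counted from the complex of the two partners, and the charges are IAO charges and the bond orders are of Wiberg's kind, in the IAO basis. Watch the two gaps that must close, one at carbon and one at oxygen: 24% into the stretch of the path in which the bonds change, the electronic energy at B3LYP-D3(BJ)/def2-SVP in the gas phase stands at 19.7 kcal/mol above the complex of the two partners; C5-C6 is 2.28 Å long (bond order 0.19), O3-C7 is 2.33 Å long (0.12).

How high is the top? The path's own summit is a barrier in electronic energy above the complex of the two partners at B3LYP-D3(BJ)/def2-SVP in the gas phase that comes to 24.7 kcal/mol. Right beside it stands a barrier in electronic energy above the complex of the two partners at ωB97M-V/def2-TZVP//B3LYP-D3(BJ)/def2-SVP in the gas phase that comes to 29.3 kcal/mol. On the height, the blind forecast of 13.0 kcal/mol for the barrier in electronic energy above the complex of the two partners at B3LYP-D3(BJ)/def2-SVP in the gas phase lies 11.7 kcal/mol under the calculated value.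

Where does the top lie? The transition state comes at 44% of the stretch of the path in which the bonds change. The blind forecast that the transition state would be early holds: judged by how far the bond changes have come, the transition state is early.

Do the two new bonds come one by one? C5-C6 is half changed at 46% of the stretch of the path in which the bonds change, and O3-C7 is half changed at 58% of that stretch. Concerning the sequence: the blind forecast that C5-C6 would change before O3-C7 along the path has the numbers leaning in its favour: they put C5-C6 ahead, though not by enough on every measure for a firm call. As to the form of the path, the forecast that the path would run in two stages does not hold: the path has a single stage.

Finally go almost to the product end and look at the same two contacts again, now inside the new ring: 96% into the stretch of the path in which the bonds change, the electronic energy at B3LYP-D3(BJ)/def2-SVP in the gas phase stands at 9.6 kcal/mol below the complex of the two partners; C5-C6 is 1.57 Å long (bond order 0.95), O3-C7 is 1.63 Å long (0.83).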